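Two bonds have to be made in `Clc1ccc([CH:4]=[N+:2]=[N-:1])cc1.c1coc(C[C:7]#[CH:6])n1>>Clc1ccc([C@@H:4]2[N:2]=[N:1][C:7](Cc3ncco3)=[CH:6]2)cc1`: C4-C6 and N1-C7. C4-N2 drops to a single bond. C6-C7 is drawn as a triple bond on the left and as a double bond on the right. No bond breaks as drawn. I read the atoms one at a time. C4 is the diazo carbon. It carries one hydrogen and the chlorophenyl ring. N2 is bonded to C4 and N1, and it bears the formal plus charge. N1 is the terminal nitrogen, with the formal minus charge. In the other partner, C6 is the terminal alkyne carbon, with its hydrogen. C7 is the inner alkyne carbon. It carries a methylene group, and that methylene leads on to the oxazole ring. So C4 and N1 are the two ends of the diazo unit, and C6 and C7 are the two ends of the triple bond. I trace the new connections: C4 to C6, C6 to C7, C7 to N1, N1 to N2, N2 back to C4. That is a ring of five atoms in the drawn structure on the right.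

As drawn, from left to right, this step is a 1,3-dipolar cycloaddition of a diazo compound to an alkyne.

Now I follow the path from the partners toward that ring. I need a footing for the numbers. Unless something else is named, an energy here is an electronic energy at B3LYP-D3(BJ)/def2-SVP in the gas phase and a barrier is counted from the complex of the two partners. Bond orders are Wiberg bond orders in the IAO basis. I start with the two pairs that must end up bonded, C4 with C6 and N1 with C7. 3% into the stretch of the path in which the bonds change, the electronic energy at B3LYP-D3(BJ)/def2-SVP in the gas phase stands at 12.6 kcal/mol above the complex of the two partners; C4-C6 is 2.57 Å long (bond order 0.07), N1-C7 is 2.58 Å long (0.06).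

Where does the transition state lie? The transition state lies at 31% of the stretch of the path in which the bonds change. How high does it stand? The calculation arrives at a barrier that comes to 19.4 kcal/mol in electronic energy above the complex of the two partners at B3LYP-D3(BJ)/def2-SVP in the gas phase. Beside that stands a barrier that comes to 20.6 kcal/mol in electronic energy above the complex of the two partners at ωB97M-V/def2-TZVP//B3LYP-D3(BJ)/def2-SVP in the gas phase. How far have the two forming bonds come at the transition state? The two forming bonds have made 26% of their change in bond order at the transition state, on average: by that measure (under 40% early, over 60% late) it is early; where it lies on the way, in per cent of the stretch, is another measure. The path has a single stage.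

I return to C4-C6 and N1-C7 on the product side of the saddle point. 98% into the stretch of the path in which the bonds change, the electronic energy at B3LYP-D3(BJ)/def2-SVP in the gas phase stands at 31.5 kcal/mol below the complex of the two partners; C4-C6 is 1.55 Å long (bond order 0.98), N1-C7 is 1.57 Å long (0.97). The path goes on beyond the point at 98% of that stretch: the energy there is still 12.3 kcal/mol above the minimum at the product end of the path. The whole step has a reaction energy that comes to -43.8 kcal/mol in electronic energy between the minima at the two ends of the path at B3LYP-D3(BJ)/def2-SVP in the gas phase.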